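`Br/[CH:9]=[CH:6]/[CH:5]=[CH2:4].O=C1C=CC(=O)[CH:8]=[C:7]1Cl>>O=C1C=CC(=O)[C@@H:8]2[CH2:4][CH:5]=[CH:6][C@@H:9](Br)[C@:7]12Cl`

`C/[CH:9]=[CH:6]/[CH:5]=[CH2:4].O=C1C=CC(=O)[CH:8]=[C:7]1Cl>>C[C@H:9]1[CH:6]=[CH:5][CH2:4][C@@H:8]2C(=O)C=CC(=O)[C@:7]12Cl`

Read from left to right, both reactions drawn here are of one class: each is a Diels-Alder reaction.

The bromo member and the methyl member share one partner, a chlorobenzoquinone: a six-membered ring with two carbonyl groups, in which C8-C7 is a double bond, C7 bears the chlorine atom and C8 a hydrogen atom. Each member also has an open chain of four carbons, with double bonds at C4-C5 and C6-C9 joined through the single bond C5-C6; C4 is an unsubstituted methylene end. In both members two bonds form, C4-C8 and C9-C7, and no bond is drawn as breaking. C8-C7 drops to a single bond, C4-C5 and C6-C9 each drop to a single bond, and C5-C6 rises to a double bond. The one group that is changed stands on C9: a bromine atom in the bromo member, a methyl group in the methyl member. C9 is itself a reacting atom, one end of the new bond C9-C7, and the changed group is bonded directly to it. Each product holds two six-membered rings fused at C8-C7. The new ring runs through C4, C5, C6, C9, C7 and C8; the quinone ring retains its two carbonyl groups and its remaining carbon-carbon double bond. In the product, C9 stands next to C7, the ring-fusion carbon that bears the chlorine atom.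

Two barriers that lie 1.0 kcal/mol or less apart count as too close to call; both levels are asked on one set of geometries, optimised at B3LYP-D3(BJ)/def2-SVP; the two barriers have one kind of zero: the separated molecules; all barriers here are electronic energies in the gas phase. Each member's transition state is the exo one; the endo paths are not compared here.

The barriers at B3LYP-D3(BJ)/def2-SVP are 10.0 kcal/mol for the bromo member and 7.0 kcal/mol for the methyl member: the methyl member has the lower one, by 3.0 kcal/mol.

At B3LYP-D3(BJ)/def2-TZVP the calculation gives 14.1 kcal/mol for the bromo member and 11.4 kcal/mol for the methyl member: the two lie 2.7 kcal/mol apart, and the methyl member has the lower barrier.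

The barriers move by +4.1 kcal/mol for the bromo member and by +4.4 kcal/mol for the methyl member between B3LYP-D3(BJ)/def2-SVP and B3LYP-D3(BJ)/def2-TZVP: the gap (the methyl member's barrier less the bromo member's) goes from -3.0 kcal/mol to -2.7 kcal/mol and so moves by 0.3 kcal/mol.

Taking the counted pairs of the class together, 3,505 pairs of 3,749 reactions, 4.1 kcal/mol is the median size of a barrier's move and 0.3 kcal/mol that of a gap's; eight of ten gaps move by 0.7 kcal/mol or less; among the 2,051 pairs with a called gap at B3LYP-D3(BJ)/def2-SVP the order is the same at B3LYP-D3(BJ)/def2-TZVP for 1,809, the other way round for 2 and too close to call for 240; the count holds this pair too.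

When a further pair of the class is taken up, the estimate of the gap at B3LYP-D3(BJ)/def2-TZVP is the gap at B3LYP-D3(BJ)/def2-SVP, to within 0.7 kcal/mol in eight cases of ten; against a gap's 0.3 kcal/mol, a barrier's own median move is 4.1 kcal/mol: twice as much or more; what is counted is how the change of level carries through a pair, not the error of either level.

Here the gap moves by 0.3 kcal/mol and so lies within the 0.7 kcal/mol that eight of ten keep; the methyl member has the lower barrier at B3LYP-D3(BJ)/def2-SVP and at B3LYP-D3(BJ)/def2-TZVP alike: the order holds.

How often such an estimate holds was counted on some computed cases of the class; for further cases it may hold less often.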